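A: Start with what is drawn. The reactant is `CC(=O)C(O)(O)C(=O)O`, with labels `C[C:9](=[O:6])[C:5](O)(O)[C:8](=O)O`. C9 is a ketone carbon that carries a methyl group and the oxygen O6. Next to it stands C5, which bears two hydroxyl groups and the carboxyl carbon C8.

B: And the product?

A: It is `C[C:9]([O:6][C:8](=O)O)=[C:5](O)O`. The carboxyl group now sits on O6. C5 keeps its two hydroxyl groups.

B: Name the changes bond by bond.

A: C8-O6 forms. C5-C8 breaks. C5-C9 rises to a double bond. C9-O6 drops to a single bond. At the transition state the reacting atoms C5, C9, O6 and C8 form a ring of four atoms.

B: What would one expect from the structures alone?

A: The forecaster reasoned that C8 is strongly electrophilic because of its two oxygens. It expected O6 to move toward C8 as the opening motion. The cleavage of C5-C8 was expected to come only once that new contact was substantial. The forecaster pictured an addition-like phase followed by a fragmentation-like phase, so the path should run in two stages.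

B: And the position of the saddle point?

A: The forecaster argued that the four-membered arrangement and the breaking of a strong carbon-carbon bond should push the transition state past the midpoint, so it should be late. The forecaster thought that the hydroxyl groups on C5 would compensate the cost only in part. It expected a barrier typical of an acyl migration across a carbonyl group.

B: Then follow the path. State the conventions before any value.

A: For the energies, unless something else is named, an energy here is an electronic energy at B3LYP-D3(BJ)/def2-SVP in the gas phase, and a barrier is counted from the minimum at the reactant end of the path. For the bonds, the bond orders are of Wiberg's kind, in the IAO basis.

B: Where do the carboxyl carbon and its two partners stand at a point near the reactant end?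

A: Look at O6 and C5 on either side of C8: at 27% of the stretch of the path in which the bonds change the electronic energy at B3LYP-D3(BJ)/def2-SVP in the gas phase is 33.8 kcal/mol above the minimum at the reactant end of the path, with C8-O6 at 1.96 Å (bond order 0.18), C5-C8 at 1.69 Å (0.78).

B: Next I would look at the same two distances at the top of the profile.

A: In the calculation, at 64% of that stretch the energy is 62.3 kcal/mol, with C8-O6 at 1.56 Å (bond order 0.67), C5-C8 at 1.95 Å (0.42).

B: Is that point the transition state?

A: Yes, the transition state comes at 64% of the stretch of the path in which the bonds change.

B: How does that bear on the position?

A: On the position, the blind forecast that the transition state would be late does not hold: judged by how far the bond changes have come, the transition state is central.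

B: How high is the climb?

A: The path's own top corresponds to a barrier of 62.3 kcal/mol in electronic energy above the minimum at the reactant end of the path at B3LYP-D3(BJ)/def2-SVP in the gas phase. A single-point energy on the same geometries yields a barrier of 63.6 kcal/mol in electronic energy above the minimum at the reactant end of the path at ωB97M-V/def2-TZVP//B3LYP-D3(BJ)/def2-SVP in the gas phase.

B: And the height set against the estimate?

A: The blind forecast of 37.0 kcal/mol for the barrier in electronic energy above the minimum at the reactant end of the path at B3LYP-D3(BJ)/def2-SVP in the gas phase lies 25.3 kcal/mol under the calculated value.

B: Where along the stretch does each of the two bonds reach its midpoint of change?

A: The computed bond orders say that C8-O6 is half changed at 56% of the stretch of the path in which the bonds change, and C5-C8 is half changed at 63% of that stretch.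

B: What of the sequence, then?

A: Turning to the sequence: the blind forecast that C8-O6 would change before C5-C8 along the path has the numbers leaning its way: they put C8-O6 ahead, though not by enough on every measure for a firm call.

B: That leaves the number of stages.

A: As to the shape of the path, the forecast that the path would run in two stages does not hold: along the path the bonds change in one stage.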